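In the reaction as drawn, `C[CH:9]=[N+:6]=[N-:7].c1ccc(C[C:1]#[CH:3])nc1>>C[C@H:9]1[N:6]=[N:7][CH:3]=[C:1]1Cc1ccccn1`, a methyl group and a hydrogen sit on the diazo carbon C9, a hydrogen sits on the terminal alkyne carbon C3, and a methylene group sits on the internal alkyne carbon C1, where it links the alkyne to the ring carbon next to the nitrogen of a pyridine ring. As drawn, from left to right, this step is a 1,3-dipolar cycloaddition of a diazo compound to an alkyne. The left side holds two molecules. One is the diazo compound `C[CH:9]=[N+:6]=[N-:7]`, with a formal positive charge on N6 and a formal negative charge on the terminal N7. The other is the alkyne `[CH:3]#[C:1]Cc1ccccn1`, with a triple bond between C1 and C3. The right side holds one molecule, `C[C@H:9]1[N:6]=[N:7][CH:3]=[C:1]1Cc1ccccn1`, in which C9, N6, N7, C3 and C1 make up a five-membered ring. Two bonds are new on this side. C9-C1 joins the carbon bearing the methyl group to the carbon bearing the methylene group, and N7-C3 joins the terminal nitrogen to the alkyne carbon bearing hydrogen. No bond is gone outright: C9-N6 drops to a single bond, and C1-C3 drops to a double bond. The formal charges on N6 and N7 are absent from the product, and C9 is drawn there as a stereocentre of one given configuration. Both reaction energies are taken between the separate, relaxed molecules of the two sides, the reactant side's energy being taken off the product side's; the class is one in which two molecules become one; the level is B3LYP-D3(BJ)/def2-SVP in the gas phase, for geometries and harmonic frequencies too; each species counts as an ideal gas at 1 atm, 298.15 K. The electronic reaction energy of this step, -57.8 kcal/mol, becomes -38.8 kcal/mol in free energy: the correction amounts to +19.0 kcal/mol. +15.2 kcal/mol is the entropy term by itself: two freely moving molecules have become one, which trades translation and rotation for vibration; the remaining +3.8 kcal/mol of the correction comes from zero-point energy and thermal enthalpy. Class aside, over 22,021 computed steps in which two molecules become one, none larger than 28 non-hydrogen atoms, the correction has a median of +18.1 kcal/mol, and four in five lie between +16.1 kcal/mol and +19.7 kcal/mol; so a step of no known class is estimated by its electronic reaction energy plus 18.1 kcal/mol, with 2.0 kcal/mol as the margin. That margin comes from the classes counted, most of them cycloadditions, and does not hold for every class: many steps that join two molecules add only about 15 kcal/mol. In this class by itself 479 steps are counted: a median correction of +17.6 kcal/mol, with four in five from +15.8 kcal/mol to +19.3 kcal/mol; this step's own correction lies inside that range. On a further step of the class the estimate of the reaction energy in free energy is its electronic reaction energy plus 17.6 kcal/mol, give or take 1.8 kcal/mol, as far as that range reaches from the median; such a margin covers the correction alone and says nothing of how accurate either reaction energy is. For this step the count of molecules alone leads to -39.7 kcal/mol, the calculation to -38.8 kcal/mol: a gap of 0.9 kcal/mol, inside the count's margin of 2.0 kcal/mol. With the class's median instead, -57.8 kcal/mol plus 17.6 kcal/mol makes -40.2 kcal/mol, 1.4 kcal/mol away from the computed -38.8 kcal/mol, inside the class's margin of 1.8 kcal/mol; of the two the rule by the count of molecules lands nearer.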